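How close can somebody get to this transition state and its barrier from the drawn structures alone?

Start with what the forecaster could see: the two drawn molecules, the bonds that change, the level, the medium and what was asked. It saw no number from the calculation. Here is the step as drawn: `c1ccc([N+:6](=[CH2:8])[O-:4])cc1.C[C:3](C(F)(F)F)=[CH2:7]>>C[C@@:3]1(C(F)(F)F)[O:4][N:6](c2ccccc2)[CH2:8][CH2:7]1`. As drawn, from left to right, this step is a 1,3-dipolar cycloaddition of a nitrone to an alkene. Partner A is `[CH2:8]=[N+:6]([O-:4])c1ccccc1`, which bears O4, N6 and C8, and partner B is `[CH2:7]=[C:3](C)C(F)(F)F`, which bears C3 and C7.

Read the labels off the structures. N6 carries the phenyl ring, O4 and the methylene carbon C8. On the alkene, C7 is the methylene end, and C3 bears a methyl group and a trifluoromethyl group. Two bonds form, C8-C7 and O4-C3, while C8-N6 and C7-C3 each drop to a single bond. The product ring holds five atoms: C3, O4, N6, C8 and C7.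

The forecaster reasoned that the trifluoromethyl group would pull electron density from the alkene. It expected this to make the alkene a better acceptor toward C8. So the forecaster expected C8-C7 to be shorter than O4-C3 at the transition state. The forecaster thought the two groups on C3 would keep O4 at a longer distance. On the height of the barrier, two effects were expected to pull against each other. The forecaster expected the quaternary centre forming at C3 to push the barrier up. It expected the electron-poor alkene to bring the barrier down. It judged that a barrier of that height and two bonds of unequal length would make the transition state central.

Now we turn to the calculation. The path runs in one stage. Unless the sentence names something else, read every energy as electronic energy at ωB97M-V/def2-TZVP on geometries from B3LYP-D3(BJ)/def2-SVP in the gas phase and every barrier as measured from the separated molecules.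

What does it cost to bring each partner into the shape it has at the saddle point? The electronic distortion energy of partner A at B3LYP-D3(BJ)/def2-SVP in the gas phase, 9.5 kcal/mol, and that of partner B, 8.7 kcal/mol, are about the same. Set against that cost stands an electronic interaction energy of -16.7 kcal/mol between the two distorted partners at the transition state at B3LYP-D3(BJ)/def2-SVP in the gas phase. For the climb itself, the calculation arrives at a barrier that comes to 7.8 kcal/mol in electronic energy above the separated molecules at ωB97M-V/def2-TZVP//B3LYP-D3(BJ)/def2-SVP in the gas phase. The blind forecast of 14.0 kcal/mol for the barrier in electronic energy above the separated molecules at ωB97M-V/def2-TZVP//B3LYP-D3(BJ)/def2-SVP in the gas phase lies 6.2 kcal/mol over the calculated value.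

Next, look at the geometry of the saddle point. The optimised structure has a C8-C7 distance of 2.17 Å at the transition state. The forecast of 2.15 Å for C8-C7 is 0.02 Å shorter than the calculated value and counts as a hit. On the oxygen side it has an O4-C3 distance of 2.24 Å. The forecast of 2.35 Å for O4-C3 is 0.11 Å longer than the calculated value and counts as a hit. For comparison, the ring of the product has a C8-C7 distance of 1.53 Å at the product end of the path and an O4-C3 distance of 1.45 Å. The step as a whole comes with a reaction energy that comes to -40.0 kcal/mol in electronic energy between the separate, relaxed molecules of the two sides at ωB97M-V/def2-TZVP//B3LYP-D3(BJ)/def2-SVP in the gas phase.

One convention is needed for the last question: by bond order is meant the Wiberg bond order in the IAO basis, by charge the IAO charge, at B3LYP-D3(BJ)/def2-SVP. In those terms, how far have the bonds come at the saddle point? The bond order of C8-C7 at the transition state, 0.38, is larger than that of O4-C3, 0.26. Among the bonds already present in the partners, the calculation has a bond order of 1.35 for C8-N6 at the transition state, a bond order of 1.53 for C7-C3 and a bond order of 1.23 for N6-O4. Measured against the whole path, C8-C7 stands at 38% of its change in bond order, and O4-C3 stands at 27% of its change in bond order. The two forming bonds have made 32% of their change in bond order on average, with a synchronicity of 0.84 at the transition state. The blind forecast that the transition state would be central does not hold: the saddle point is early.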